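`[Pd+:3]([c:4]1cc(C(=O)N(Cc2cccc3[nH]cnc23)CC2CCC2)[nH]n1)(<-[OH:5][B-:6]1([c:2]2ccc(cc2)F)OCCO1)<-[P:1](C(C)(C)C)(C(C)(C)C)C(C)(C)C`

You have two aryl groups to follow: a pyrazole ring bound to Pd3 through C4, and a fluorophenyl ring bound to B6 through C2. Look at the step as drawn.

`[Pd+:3]([c:4]1cc(C(=O)N(Cc2cccc3[nH]cnc23)CC2CCC2)[nH]n1)(<-[OH:5][B-:6]1([c:2]2ccc(cc2)F)OCCO1)<-[P:1](C(C)(C)C)(C(C)(C)C)C(C)(C)C>>[Pd:3]([c:4]1cc([nH]n1)C(=O)N(Cc1c2c(ccc1)[nH]cn2)CC1CCC1)([c:2]1ccc(F)cc1)(<-[OH:5][B:6]1OCCO1)<-[P:1](C(C)(C)C)(C(C)(C)C)C(C)(C)C`

The change drawn is a transmetalation from boron to palladium.

What sits on palladium? The pyrazole carbon C4 is there, and the hydroxy oxygen O5 gives both its electrons to the metal. Pd3 carries tri-tert-butylphosphine through P1. Out on the pyrazole ring, an amide carries a benzimidazolylmethyl arm and a cyclobutylmethyl arm on its nitrogen, and both arms come through the step unchanged.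

A neural network potential named OrbMol v2 yielded the coordinates and energies.

What sits on boron? Before the step, B6 holds C2, O5 and the two oxygens of a ring built from ethylene glycol. After the step, B6 holds O5 and those two ring oxygens, and O5 still links B6 to Pd3.

Which group moves? The fluorophenyl group does. C2 leaves B6 for Pd3. The pyrazole ring keeps its place on Pd3 from the left side of the arrow to the right.

The drawing gives you the bonds, and now you want the shape. Where is C2 at the outset? The drawing leaves it out, but C2 bridges B6 and Pd3 from the start. What pattern do the groups on the metal take along the way? At the transition state the four atoms on Pd3 pair off, C2 across from P1 and O5 across from C4.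

How far has the transfer run at each point? In the first minimum Pd3-C2 is 2.42 Å, at the saddle point 2.14 Å, in the second minimum 2.02 Å. C2-B6 is 1.63 Å in the first minimum and 2.00 Å in the transition state. How does the bridge tilt? The angle Pd3-C2-B6 is 84° in the first minimum and 76° at the transition state. Does the pyrazole carbon move? Pd3-C4 is 1.96 Å in the first minimum, 1.97 Å in the transition state and 1.97 Å in the second minimum. The angle C4-Pd3-O5 moves from 166° in the first minimum to 163° in the transition structure and to 163° in the second minimum. And what happens around boron? The total of the angles between the oxygens at B6 reads 342° at the saddle point, against 325° in the first minimum and 360° in the second minimum.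

The potential approximates ωB97M-V in def2-TZVPD.

What do the energies say?

Gas-phase electronic energy is meant, counted from the starting minimum.

The step takes a climb of 11.2 kcal/mol to the saddle point.

The path was traced from a single initial conformer.

You also read a return barrier of 12.3 kcal/mol. The second minimum sits 1.1 kcal/mol below the first.

Just this step of the cycle was computed.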